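`C/[N:1]=[C:3](C)/[CH:9]=[C:8](/C1CCC1)[CH3:2]`

Take nothing on trust, and start with the drawing. N1 carries a methyl group and is doubly bonded to C3. C3 bears a methyl group of its own and joins C9, the one carbon of the chain that holds a hydrogen of its own and no other group. C9 is doubly bonded to C8, and C8 holds a cyclobutyl ring and the methyl carbon C2, which carries H2. The atoms N1, C3, C9, C8 and C2 make one open chain, with the migrating hydrogen at one end and the nitrogen at the other. As drawn: `C/[N:1]=[C:3](C)/[CH:9]=[C:8](/C1CCC1)[CH3:2]>>C[NH:1]/[C:3](C)=[CH:9]\[C:8](C1CCC1)=[CH2:2]`

As drawn, from left to right, this step is a [1,5] sigmatropic shift of hydrogen from a methyl group, cis to the imine carbon and facing the lone pair of nitrogen, to the nitrogen of a 1-azadiene, giving a dienamine.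

H2-N1 forms and H2-C2 breaks. C3-N1 drops to a single bond, C9-C3 rises to a double bond, C8-C9 drops to a single bond and C2-C8 rises to a double bond.

What could a reader foretell from this drawing alone? The forecaster reasoned that the shift would pass through a single cyclic transition state with no intermediate. It expected a path in one stage. The forecaster thought that the hydrogen would have to bridge a long distance, and it expected the nitrogen lone pair to lower the cost somewhat. The forecaster judged that the methyl group on C3 and the cyclobutyl group on C8 would be mild donors that left the barrier near that of the parent system. The forecaster reasoned that the carbon-hydrogen bond would be harder to stretch than the nitrogen-hydrogen bond would be to form. It expected H2-C2 to change before H2-N1. It expected a central transition state with H2 between C2 and N1.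

Now to the calculation, and a sceptic fixes its terms at once: the setting, unless another is named: electronic energy, B3LYP-D3(BJ)/def2-SVP, the gas phase, with a barrier measured from the minimum at the reactant end of the path. Likewise, the bond orders are of Wiberg's kind, in the IAO basis.

How do H2-N1 and H2-C2 stand on the climb? Once 24% of the stretch of the path in which the bonds change lies behind, the electronic energy at B3LYP-D3(BJ)/def2-SVP in the gas phase has come to 13.0 kcal/mol above the minimum at the reactant end of the path; H2-N1 measures 1.68 Å (bond order 0.12), H2-C2 measures 1.12 Å (0.80).

Where does the transition state lie? The transition state is reached at 45% of the stretch of the path in which the bonds change.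

And how high is that saddle? The calculation finds a barrier that comes to 27.0 kcal/mol in electronic energy above the minimum at the reactant end of the path at ωB97M-V/def2-TZVP//B3LYP-D3(BJ)/def2-SVP in the gas phase. Beside it stands a barrier that comes to 22.7 kcal/mol in electronic energy above the minimum at the reactant end of the path at B3LYP-D3(BJ)/def2-SVP in the gas phase. The blind forecast of 31.0 kcal/mol for the barrier in electronic energy above the minimum at the reactant end of the path at B3LYP-D3(BJ)/def2-SVP in the gas phase lies 8.3 kcal/mol over the calculated value.

Is that saddle central, then? The blind forecast that the transition state would be central holds: early or late is judged here by the bond orders: on average the two forming and breaking bonds have come 51% of their way at the transition state (early under 40%, late over 60%), which makes it central; the place on the way, in per cent of the stretch, is a second measure.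

Do H2-C2 and H2-N1 change together, or one after the other? At the transition state, H2-C2 and H2-N1 are about equally far along.

And when does each of the two reach the middle of its change? H2-N1 has made half of its change by 45% of the stretch of the path in which the bonds change, and H2-C2 has made half of its change by 44% of that stretch. Concerning the sequence, the blind forecast that H2-C2 would change before H2-N1 along the path stays open: the calculation does not settle it.

Beyond the saddle, how do H2-N1 and H2-C2 stand? Once 48% of the stretch of the path in which the bonds change lies behind, the electronic energy at B3LYP-D3(BJ)/def2-SVP in the gas phase has come to 22.4 kcal/mol above the minimum at the reactant end of the path; H2-N1 measures 1.27 Å (bond order 0.50), H2-C2 measures 1.44 Å (0.39).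

From the point at 48% of that stretch the energy has 21.4 kcal/mol yet to fall to the minimum at the product end of the path. The step carries a reaction energy that comes to 1.0 kcal/mol in electronic energy between the minima at the two ends of the path at B3LYP-D3(BJ)/def2-SVP in the gas phase.

And how many stages does the path have between its two ends? The blind forecast that the path would run in one stage holds: the path has a single stage.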